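Which bonds are made and lost in the step `O=[C:4]=[C:5](F)F.CC[C:6]#[C:7]C[Si](C)(C)C>>CC[C:6]1=[C:7](C[Si](C)(C)C)[C:4](=O)[C:5]1(F)F`, and what stands at its reacting atoms?

In the ketene `O=[C:4]=[C:5](F)F`, C4 carries the oxygen atom, C5 carries two fluorine atoms, and a double bond joins C4 to C5. In the alkyne `CC[C:6]#[C:7]C[Si](C)(C)C`, a triple bond joins C6 to C7; C6 carries an ethyl group, and C7 carries a methylene group that bears a trimethylsilyl group. As drawn, from left to right, this step is a [2+2] cycloaddition of a ketene with an alkyne to a cyclobutenone.

The product `CC[C:6]1=[C:7](C[Si](C)(C)C)[C:4](=O)[C:5]1(F)F` is one molecule that holds a four-membered ring. On this side, C5-C6 is a new bond and C4-C7 is a new bond: the fluorine-bearing carbon of the ketene is joined to the ethyl-bearing carbon of the alkyne, and the oxygen-bearing carbon to the carbon with the methylene group. No bond of either reactant is gone outright. C5-C4 drops to a single bond. C7-C6, triple in the alkyne, stands as the double bond of the ring. C5 has four neighbours: two fluorine atoms, C4 and C6. C4, the carbonyl carbon of the ring, stands between C5 and C7.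

By reaction energy is meant the difference between the separate, relaxed molecules of the two sides; the two levels differ in how the energy is computed, not in the structures: the geometries are those of B3LYP-D3(BJ)/def2-SVP; electronic energies in the gas phase are used throughout. This step's reaction energy reads -78.3 kcal/mol at B3LYP-D3(BJ)/def2-SVP and -71.4 kcal/mol at B3LYP-D3(BJ)/def2-TZVP; that is a shift of +6.9 kcal/mol. For this class (108 counted steps), shifts run from +6.0 kcal/mol to +9.0 kcal/mol in eight cases of ten, with a median of +7.3 kcal/mol; this step, not one of those counted, lies inside that span. Given a further step of the class, the estimate of the reaction energy at B3LYP-D3(BJ)/def2-TZVP is the value at B3LYP-D3(BJ)/def2-SVP plus 7.3 kcal/mol, allowing 1.7 kcal/mol, that span's farthest reach from its median; it is the shift's spread that the margin measures: how near either level comes to the true value is another matter. This step by the rule: -78.3 kcal/mol plus 7.3 kcal/mol comes to -71.0 kcal/mol; the calculation at B3LYP-D3(BJ)/def2-TZVP has -71.4 kcal/mol; the two values lie 0.4 kcal/mol apart, inside the margin; the rule aside, 6.9 kcal/mol separates the value at B3LYP-D3(BJ)/def2-SVP from the value at B3LYP-D3(BJ)/def2-TZVP.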